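`CNC[C:3](C)=[O:2].C[CH3:6]`

Two bonds to make, C3-C6 and O2-H6, and one to break, C6-H6, in this reaction: `CNC[C:3](C)=[O:2].C[CH3:6]>>CNC[C:3](C)([OH:2])[CH2:6]C`. What is called its class here: steps of two public data sets, computed anew, whose bonds form, break and change in order between the same elements and in the same pattern as this one's.

Now the partners, for my own notes. `CNC[C:3](C)=[O:2]` is a ketone. Its carbonyl carbon C3 is double-bonded to O2 and bears a methyl group and a methylene group, and C3 has no hydrogen on it. That methylene carries the nitrogen of a secondary amine, whose other substituent is a methyl group. `C[CH3:6]` is ethane, just two methyl groups joined by a carbon-carbon bond. C6 is one of its two carbons, and H6 is one of the three hydrogens on C6. Neither partner has a formal charge as drawn, and neither holds a ring.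

So the step is the addition of a carbon-hydrogen bond of ethane across the carbonyl group, with the C6 end going onto C3 and the H6 end onto O2. Written bond by bond: C6-H6 breaks, C3-C6 forms, O2-H6 forms, and C3-O2 drops to a single bond. No bond at the nitrogen changes. At the saddle point the reacting atoms C3, O2, H6 and C6 make up a ring of four atoms.

What is new in the product `C[CH2:6][C:3](C)([OH:2])CNC`: it is a tertiary alcohol. C3 now bears a hydroxyl group, made of O2 and the former H6, and an ethyl group attached through C6, next to the methyl group and the methylene it bore in the ketone.

Barriers from the separated molecules, in electronic energy, in the gas phase, on geometries optimised at B3LYP-D3(BJ)/def2-SVP. This step's barrier is 76.6 kcal/mol at M06-2X/def2-TZVP and 77.8 kcal/mol at ωB97M-V/def2-TZVP: it moves by +1.2 kcal/mol. Eight of ten of the 89 steps of its class computed alike show a move between -0.9 kcal/mol and +1.2 kcal/mol, with a median of +0.6 kcal/mol: this step lies at the upper edge of that span. What to allow for on a next step of this class computed alike: 1.5 kcal/mol around the barrier at M06-2X/def2-TZVP with the class's median added, as in eight of ten or more of these steps. This step's own sum, 77.2 kcal/mol, misses its barrier at ωB97M-V/def2-TZVP by 0.6 kcal/mol: within the allowance; with nothing added the two barriers lie 1.2 kcal/mol apart; this step is one of the 89 steps counted.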